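`C[C:8]1(C)[S:7][CH:4]=[CH:2][CH:3]=[C:1]1CC#N`

In the ring as drawn, C8 is a saturated carbon that carries two methyl groups and is bonded to S7 and C1. C1 bears a cyanomethyl group and shares a double bond with C3. C2 and C4 share the second ring double bond, and S7 links C4 to C8. The step under discussion is `C[C:8]1(C)[S:7][CH:4]=[CH:2][CH:3]=[C:1]1CC#N>>C[C:8](C)=[C:1](CC#N)/[CH:3]=[CH:2]\[CH:4]=[S:7]`. As drawn, from left to right, this step is a six-electron ring opening of a 2H-thiopyran, in which the bond from sulfur to the saturated ring carbon breaks, to an open-chain thiocarbonyl compound with a cis middle double bond.

In the drawing, S7-C8 breaks. S7-C4 rises to a double bond, C8-C1 rises to a double bond and C3-C2 rises to a double bond, while C1-C3 drops to a single bond and C2-C4 drops to a single bond. The open form carries its thiocarbonyl group at C4 and S7, and C8 keeps its two methyl groups.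

The forecaster reasoned that one bond stretching alongside a reorganised pi system should pass through a single concerted transition state. It judged that a carbon-sulfur double bond was a poor unit beside the bonds it replaced, and that the open form should lie above the closed ring. The forecaster concluded that the transition state would be late, with the sulfur-carbon distance already long and the new double bonds largely formed. The forecaster thought the two methyl groups on C8 would ease the opening, and it reasoned that the barrier had to exceed the energy of the uphill step.

For the computed path, unless the sentence names something else, read every energy as electronic energy at B3LYP-D3(BJ)/def2-SVP in the gas phase and every barrier as measured from the minimum at the reactant end of the path. The bond orders are of Wiberg's kind, in the IAO basis.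

S7-C8 is the bond to look at on the way up: once 25% of the stretch of the path in which the bonds change lies behind, the electronic energy at B3LYP-D3(BJ)/def2-SVP in the gas phase has come to 16.2 kcal/mol above the minimum at the reactant end of the path; S7-C8 measures 2.22 Å (bond order 0.75). Where on this stretch does the transition state lie? The transition state comes at 68% of the stretch of the path in which the bonds change. The blind forecast that the transition state would be late holds: early or late is judged here by the bond order: the breaking bond has come 77% of its way at the transition state (early under 40%, late over 60%), which makes it late; the place on the way, in per cent of the stretch, is a second measure. As for the course of the path as a whole, the blind forecast that the path would run in one stage holds: the path runs in one stage.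

How high is the transition state? The calculation gives a barrier of 32.5 kcal/mol at ωB97M-V/def2-TZVP//B3LYP-D3(BJ)/def2-SVP in the gas phase, in electronic energy, above the minimum at the reactant end of the path. Beside it stands a barrier of 24.6 kcal/mol at B3LYP-D3(BJ)/def2-SVP in the gas phase, in electronic energy, above the minimum at the reactant end of the path. The blind forecast of 28.0 kcal/mol for the barrier in electronic energy above the minimum at the reactant end of the path at B3LYP-D3(BJ)/def2-SVP in the gas phase came out 3.4 kcal/mol too high.

S7-C8 is again the bond to read: once 99% of the stretch of the path in which the bonds change lies behind, the electronic energy at B3LYP-D3(BJ)/def2-SVP in the gas phase has come to 23.3 kcal/mol above the minimum at the reactant end of the path; S7-C8 measures 3.00 Å (bond order 0.09). The path goes on beyond the point at 99% of that stretch: the energy there is still 2.3 kcal/mol above the minimum at the product end of the path. The step carries a 21.0 kcal/mol reaction energy at B3LYP-D3(BJ)/def2-SVP in the gas phase, in electronic energy, between the minima at the two ends of the path.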